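`CCC[C@@H:4]1[CH:3]=[CH:6][CH:5]=[CH:1]1`

Two bonds to one hydrogen define this step: H4-C4 breaks and H4-C1 forms. In the reactant `CCC[C@@H:4]1[CH:3]=[CH:6][CH:5]=[CH:1]1` the hydrogen H4 stands on C4, the ring carbon that also bears the propyl chain, and C1 is a ring neighbour of C4. The hydrogen therefore passes between two adjacent carbons of a five-membered carbocycle. The remaining four ring positions carry the two double bonds, and these have to be redrawn as the hydrogen leaves. C4-C3 rises to a double bond. C3-C6 drops to a single bond. C6-C5 rises to a double bond. C5-C1 drops to a single bond. The product `CCC[C:4]1=[CH:3][CH:6]=[CH:5][CH2:1]1` thus has the propyl chain on a doubly bonded carbon, while C1 has become the saturated ring position. The whole change is `CCC[C@@H:4]1[CH:3]=[CH:6][CH:5]=[CH:1]1>>CCC[C:4]1=[CH:3][CH:6]=[CH:5][CH2:1]1`.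

The drawn structures say which bonds change; they give no energy. How high is the barrier for moving H4 across, and on which side of the reactant does the product lie? As a convention for the discussion, what follows is electronic energy at B3LYP-D3(BJ)/def2-SVP in the gas phase wherever nothing else is named, with each barrier counted from the reactant at its lowest located minimum. The saddle point and the minima on both sides of it were optimised at this level, and every other level discussed below is a single point on those structures. For the hydrogen shift the optimisation level yields a 24.3 kcal/mol barrier in electronic energy above the reactant at its lowest located minimum at B3LYP-D3(BJ)/def2-SVP in the gas phase. The product side is described by a -3.2 kcal/mol reaction energy in electronic energy between the separate, relaxed molecules of the two sides at B3LYP-D3(BJ)/def2-SVP in the gas phase.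

A barrier quoted for this rearrangement is always a barrier at some level. How far does the number differ among the levels applied to this one saddle point? The first variation keeps the name of the method and exchanges the basis set, which leads to a 25.1 kcal/mol barrier in electronic energy above the reactant at its lowest located minimum at B3LYP-D3(BJ)/def2-TZVP//B3LYP-D3(BJ)/def2-SVP in the gas phase. Against the level of the geometry, in electronic energy in the gas phase, the change from B3LYP-D3(BJ)/def2-SVP to B3LYP-D3(BJ)/def2-TZVP//B3LYP-D3(BJ)/def2-SVP moves the barrier, counted from the reactant at its lowest located minimum, by 0.8 kcal/mol, which counts as about the same. The accompanying value for the two sides is a -3.4 kcal/mol reaction energy in electronic energy between the separate, relaxed molecules of the two sides at B3LYP-D3(BJ)/def2-TZVP//B3LYP-D3(BJ)/def2-SVP in the gas phase.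

The next level in the series returns a 22.0 kcal/mol barrier in electronic energy above the reactant at its lowest located minimum at PBE0-D3(BJ)/def2-TZVP//B3LYP-D3(BJ)/def2-SVP in the gas phase. Here, in electronic energy in the gas phase, the change from B3LYP-D3(BJ)/def2-SVP to PBE0-D3(BJ)/def2-TZVP//B3LYP-D3(BJ)/def2-SVP lowers the barrier, counted from the reactant at its lowest located minimum, by 2.2 kcal/mol. For reactant and product it affords a -3.6 kcal/mol reaction energy in electronic energy between the separate, relaxed molecules of the two sides at PBE0-D3(BJ)/def2-TZVP//B3LYP-D3(BJ)/def2-SVP in the gas phase.

The final level considered produces a 24.9 kcal/mol barrier in electronic energy above the reactant at its lowest located minimum at ωB97X-D/6-311+G(d,p)//B3LYP-D3(BJ)/def2-SVP in the gas phase, along with a -2.9 kcal/mol reaction energy in electronic energy between the separate, relaxed molecules of the two sides at ωB97X-D/6-311+G(d,p)//B3LYP-D3(BJ)/def2-SVP in the gas phase. For this last case, in electronic energy in the gas phase, the change from B3LYP-D3(BJ)/def2-SVP to ωB97X-D/6-311+G(d,p)//B3LYP-D3(BJ)/def2-SVP moves the barrier, counted from the reactant at its lowest located minimum, by 0.6 kcal/mol, which counts as about the same.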